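Read from the drawing, the imine `C/[N:5]=[CH:1]/c1ccoc1` carries a methyl group on N5, and on C1 it carries one hydrogen and a furan ring, joined through a ring carbon that has no bond to the ring oxygen. The alcohol `[CH3:4][OH:8]` is methanol: C4 bears three hydrogens, H4 among them, and O8 bears H8. The whole step is drawn as `[CH3:4][OH:8].C/[N:5]=[CH:1]/c1ccoc1>>[CH2:4]=[O:8].C[NH:5][CH2:1]c1ccoc1`. The step drawn here, read from left to right, is an uncatalysed transfer of two hydrogens from an alcohol to an imine.

On the product side stand formaldehyde, `[CH2:4]=[O:8]`, and the amine `C[NH:5][CH2:1]c1ccoc1`. H4 passes from C4 to C1: H4-C4 breaks and H4-C1 forms. H8 passes from O8 to N5: O8-H8 breaks and H8-N5 forms. C4-O8 is the single bond of methanol and rises to a double bond in formaldehyde; C1-N5 is the double bond of the imine and drops to a single bond in the amine. In the amine, C1 is a methylene carbon with the former H4 as one of its two hydrogens, bonded to the furan ring and to N5; N5 bears the former H8 and the methyl group as its other two substituents.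

Each reaction energy is taken between the separate, relaxed molecules of the two sides; both levels are run on one set of geometries, from B3LYP-D3(BJ)/def2-SVP; the comparison is of electronic energies in the gas phase. The reaction energy of this step is 3.3 kcal/mol at B3LYP-D3(BJ)/def2-SVP, 5.5 kcal/mol at B3LYP-D3(BJ)/def2-TZVP: a shift of +2.2 kcal/mol. In this class, with 168 steps counted, the median shift is +2.1 kcal/mol and eight of ten fall between +1.2 kcal/mol and +3.2 kcal/mol; this step, one of those counted, lies inside that span. As to a further step of the class, the reaction energy at B3LYP-D3(BJ)/def2-TZVP is estimated as the one at B3LYP-D3(BJ)/def2-SVP plus 2.1 kcal/mol, allowing 1.1 kcal/mol (how far the span above reaches from its median); it is the shift's spread that the margin measures: how near either level comes to the true value is another matter. This step by the rule: 3.3 kcal/mol plus 2.1 kcal/mol comes to 5.4 kcal/mol, where B3LYP-D3(BJ)/def2-TZVP gives 5.5 kcal/mol; the difference, 0.1 kcal/mol, is inside the margin.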